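Which bonds have to be made, and which broken, in `COC(=O)[N-:3]/[N+:9](C)=[N:2]/C.FC(F)[C:1]#[CH:5]>>COC(=O)[N:3]1[N:9](C)[N:2](C)[CH:5]=[C:1]1C(F)F`? As drawn, from left to right, this step is a 1,3-dipolar cycloaddition of an azimine to an alkyne.

Two bonds form: N2-C5 and N3-C1. None breaks as drawn. Of the bonds already present, N2-N9 drops to a single bond, and C5-C1, a triple bond in the alkyne, is a double bond in the product.

What does the azimine bring to these bonds? The azimine `C/[N:2]=[N+:9](\C)[N-:3]C(=O)OC` is an open chain of three nitrogen atoms, N3, N9 and N2. N9, in the middle, carries the formal positive charge and a methyl group, and is double-bonded to N2. N3 carries the formal negative charge and is single-bonded to N9. N2 bears a methyl group, and N3 bears a methoxycarbonyl group, joined through its carbonyl carbon.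

What does the alkyne bring? The alkyne `[CH:5]#[C:1]C(F)F` is terminal: C5 carries a hydrogen, and C1 carries a difluoromethyl group.

Which end meets which? N2, the end with the methyl group, bonds to C5, the carbon with the hydrogen. N3, the end with the methoxycarbonyl group, bonds to C1, the carbon with the difluoromethyl group.

What shape do the reacting atoms take at the saddle point? They form a ring of five atoms: N2, N9, N3, C1 and C5.

What is new in the product `COC(=O)[N:3]1[C:1](C(F)F)=[CH:5][N:2](C)[N:9]1C`? It has a ring of five atoms, closed by the two new bonds, and it is drawn without formal charges. N2 and N9 each keep a methyl group, N3 its methoxycarbonyl group, C5 its hydrogen and C1 its difluoromethyl group.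

The geometries come from B3LYP-D3(BJ)/def2-SVP; the barriers, electronic energies in the gas phase, count from the complex of the two partners. The two molecules first bind to a complex that lies 11.4 kcal/mol below them at B3LYP-D3(BJ)/def2-SVP; from the separated molecules the saddle point stands at 1.2 kcal/mol: the barriers here count from the complex, where the climb starts. The depth of the complex is no sharp number here: in a double-zeta basis close partners borrow each other's basis functions, and that lowers both the complex and the transition state by a few kcal/mol against the separated molecules.

At B3LYP-D3(BJ)/def2-SVP this step's barrier is 12.6 kcal/mol, at B3LYP-D3(BJ)/def2-TZVP 14.2 kcal/mol: a move by +1.6 kcal/mol. Over 304 steps of the class, computed alike, that change has a median of +2.2 kcal/mol; its middle eight tenths run from +1.6 kcal/mol to +2.8 kcal/mol: this step lies at the lower edge of that span. Add the class's median to a barrier at B3LYP-D3(BJ)/def2-SVP: in eight of ten or more of these steps the sum lay within 0.6 kcal/mol of the barrier at B3LYP-D3(BJ)/def2-TZVP; on a next step of the class allow for as much. On this step itself 12.6 kcal/mol with the median added gives 14.8 kcal/mol, 0.6 kcal/mol from the 14.2 kcal/mol at B3LYP-D3(BJ)/def2-TZVP: within that allowance; without the median added the miss is 1.6 kcal/mol; this step is one of the 304 steps counted.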